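Read the drawing first, `C[C@@H:5]([CH2:3][CH:8]=[CH2:9])[C:7](F)=[CH2:1]>>C/[CH:5]=[C:7](/F)[CH2:1][CH2:9][CH:8]=[CH2:3]`: a methyl group sits on C5, the carbon that holds both C3 and C7, and a fluorine sits on C7, next to the methylene end C1. What has to change? C9-C1 forms and C3-C5 breaks. C8-C3 rises to a double bond and C5-C7 rises to a double bond, while C9-C8 drops to a single bond and C7-C1 drops to a single bond.

As drawn, from left to right, this step is a Cope rearrangement.

The transition state in the calculation is a chair, with the reacting atoms in a ring of six.

What could be foreseen from these groups alone? The forecaster reasoned that the methyl group on C5 should ease the breaking of C3-C5 slightly. The forecaster reasoned that a fluorine at the central atom of an allyl fragment should lower the barrier a little as well. The forecaster expected neither effect to be large, and it guessed a barrier somewhat below that of the unsubstituted parent diene.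

And the energy of the step? The fluorinated double bond carries one carbon substituent in the reactant and two in the product. The forecaster reasoned that moving alkyl groups onto a double bond should stabilise it. It expected the loss of the branched centre at C5 to cost only a little, and it guessed that the step would run downhill.

Before any number can be weighed, its terms must be fixed. Unless something else is named, barriers are counted from the reactant at its lowest located minimum and given in electronic energy, in the gas phase, at ωB97M-V/def2-TZVP//B3LYP-D3(BJ)/def2-SVP.

How high is the climb, then? The calculation gives a 39.0 kcal/mol barrier at ωB97M-V/def2-TZVP//B3LYP-D3(BJ)/def2-SVP in the gas phase, in electronic energy, above the reactant at its lowest located minimum. On the height of the step, the blind forecast of 31.0 kcal/mol for the barrier in electronic energy above the reactant at its lowest located minimum at ωB97M-V/def2-TZVP//B3LYP-D3(BJ)/def2-SVP in the gas phase lies 8.0 kcal/mol under the calculated value.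

Does that number survive a change in the kind of energy? With zero-point energy the step needs a 38.0 kcal/mol barrier at ωB97M-V/def2-TZVP//B3LYP-D3(BJ)/def2-SVP in the gas phase, in electronic energy with zero-point energy, above the reactant at its lowest located minimum. Enthalpy brings a 37.4 kcal/mol barrier at ωB97M-V/def2-TZVP//B3LYP-D3(BJ)/def2-SVP in the gas phase, in enthalpy, above the reactant at its lowest located minimum. Free energy brings a 39.3 kcal/mol barrier at ωB97M-V/def2-TZVP//B3LYP-D3(BJ)/def2-SVP in the gas phase, in free energy (harmonic, 1 atm), above the reactant at its lowest located minimum.

What of the soft vibrations? The treatment of low modes after Grimme places each vibration's entropy between that of a harmonic oscillator and that of a free rotor, closer to the rotor the softer the vibration, while zero-point energy and enthalpy stay harmonic. That treatment yields a 38.8 kcal/mol barrier at ωB97M-V/def2-TZVP//B3LYP-D3(BJ)/def2-SVP in the gas phase, in free energy (low modes after Grimme, 1 atm), above the reactant at its lowest located minimum.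

And the standard state? The harmonic treatment yields a 39.3 kcal/mol barrier at ωB97M-V/def2-TZVP//B3LYP-D3(BJ)/def2-SVP in the gas phase, in free energy (harmonic, 1 M), above the reactant at its lowest located minimum. The treatment after Grimme yields a 38.8 kcal/mol barrier at ωB97M-V/def2-TZVP//B3LYP-D3(BJ)/def2-SVP in the gas phase, in free energy (low modes after Grimme, 1 M), above the reactant at its lowest located minimum.

One question remains on the climb: where does the count begin? A second starting point yields a 38.2 kcal/mol barrier at ωB97M-V/def2-TZVP//B3LYP-D3(BJ)/def2-SVP in the gas phase, in electronic energy, above the minimum at the reactant end of the path.

Where does the step lead? The step ends with a reaction energy of 0.3 kcal/mol at ωB97M-V/def2-TZVP//B3LYP-D3(BJ)/def2-SVP in the gas phase, in electronic energy, between the reactant and the product, each at its lowest located minimum. The blind forecast of -5.0 kcal/mol for the reaction energy in electronic energy between the reactant and the product, each at its lowest located minimum at ωB97M-V/def2-TZVP//B3LYP-D3(BJ)/def2-SVP in the gas phase lies 5.3 kcal/mol under the calculated value. The path shows a reaction energy of -0.3 kcal/mol at ωB97M-V/def2-TZVP//B3LYP-D3(BJ)/def2-SVP in the gas phase, in electronic energy, between the minima at the two ends of the path. The geometry level shows a reaction energy of -1.0 kcal/mol at B3LYP-D3(BJ)/def2-SVP in the gas phase, in electronic energy, between the minima at the two ends of the path.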